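The reactant `O=[C:7]1[C@H:8]2[CH:6]=[C:9](c3ccccc3)[C@@H:4]([O:1]1)[C:2](Br)=[CH:5]2` carries a bromine on C2 and a phenyl group on C9, and both of these carbons are bonded to C4, the bridgehead that holds the ring oxygen O1. The other bridgehead, C8, holds the carbonyl carbon C7, and its two ring neighbours, C6 and C5, each carry a hydrogen. As drawn, the step is `O=[C:7]1[C@H:8]2[CH:6]=[C:9](c3ccccc3)[C@@H:4]([O:1]1)[C:2](Br)=[CH:5]2>>O=[C:7]=[O:1].Br[c:2]1[cH:4][c:9](-c2ccccc2)[cH:6][cH:8][cH:5]1`. As drawn, from left to right, this step is a retro-Diels-Alder loss of carbon dioxide from the bicyclic adduct of a 2-pyrone and an alkyne. Two bonds break, C8-C7 and C4-O1, and O1-C7 rises to a double bond in the departing carbon dioxide. The six-membered carbon ring that remains in `Brc1cccc(-c2ccccc2)c1` bears the bromine and the phenyl group with one ring carbon between them.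

How high is the saddle point on the way to these products, and which of several possible numbers is meant by the barrier? What becomes of that number when the kind of energy, the level or the medium is changed?

What follows is electronic energy at ωB97M-V/def2-TZVP on geometries from B3LYP-D3(BJ)/def2-SVP in the gas phase wherever nothing else is named, with each barrier counted from the reactant at its lowest located minimum. The step then has a barrier in electronic energy above the reactant at its lowest located minimum at ωB97M-V/def2-TZVP//B3LYP-D3(BJ)/def2-SVP in the gas phase that comes to 20.9 kcal/mol. Next on the ladder of energies stands a barrier in electronic energy with zero-point energy above the reactant at its lowest located minimum at ωB97M-V/def2-TZVP//B3LYP-D3(BJ)/def2-SVP in the gas phase that comes to 19.0 kcal/mol. Then comes a barrier in enthalpy above the reactant at its lowest located minimum at ωB97M-V/def2-TZVP//B3LYP-D3(BJ)/def2-SVP in the gas phase that comes to 19.2 kcal/mol.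

The free energy of activation is the difference in Gibbs free energy between the saddle point and the reactant, the quantity that enters a rate constant in transition state theory. For this step the calculation arrives at a barrier in free energy (harmonic, 1 atm) above the reactant at its lowest located minimum at ωB97M-V/def2-TZVP//B3LYP-D3(BJ)/def2-SVP in the gas phase that comes to 18.9 kcal/mol. The treatment of the low modes brings a barrier in free energy (low modes after Grimme, 1 atm) above the reactant at its lowest located minimum at ωB97M-V/def2-TZVP//B3LYP-D3(BJ)/def2-SVP in the gas phase that comes to 18.9 kcal/mol. The standard state comes next, with a barrier in free energy (low modes after Grimme, 1 M) above the reactant at its lowest located minimum at ωB97M-V/def2-TZVP//B3LYP-D3(BJ)/def2-SVP in the gas phase that comes to 18.9 kcal/mol. The same comparison can be made on the level of the geometries. Going from electronic energy to electronic energy with zero-point energy at B3LYP-D3(BJ)/def2-SVP in the gas phase lowers the barrier, counted from the reactant at its lowest located minimum, by 1.9 kcal/mol. Going from electronic energy to enthalpy at B3LYP-D3(BJ)/def2-SVP in the gas phase lowers the barrier, counted from the reactant at its lowest located minimum, by 1.7 kcal/mol. Going from electronic energy to free energy (low modes after Grimme, 1 M) at B3LYP-D3(BJ)/def2-SVP in the gas phase lowers the barrier, counted from the reactant at its lowest located minimum, by 2.0 kcal/mol.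

What happens when the structures stay untouched and the method and basis set change? Keeping the structures of the saddle point and of the minima on both sides as B3LYP-D3(BJ)/def2-SVP gave them, the barrier in electronic energy above the reactant at its lowest located minimum in the gas phase is 16.6 kcal/mol at B3LYP-D3(BJ)/def2-SVP, 14.6 kcal/mol at B3LYP-D3(BJ)/def2-TZVP, 20.3 kcal/mol at PBE0-D3(BJ)/def2-SVP, 18.7 kcal/mol at PBE0-D3(BJ)/def2-TZVP and 20.9 kcal/mol at ωB97M-V/def2-TZVP. Each of these can be set against the level of the geometries. In electronic energy in the gas phase, the change from B3LYP-D3(BJ)/def2-SVP to B3LYP-D3(BJ)/def2-TZVP//B3LYP-D3(BJ)/def2-SVP lowers the barrier, counted from the reactant at its lowest located minimum, by 2.0 kcal/mol. In electronic energy in the gas phase, the change from B3LYP-D3(BJ)/def2-SVP to PBE0-D3(BJ)/def2-SVP//B3LYP-D3(BJ)/def2-SVP raises the barrier, counted from the reactant at its lowest located minimum, by 3.7 kcal/mol. In electronic energy in the gas phase, the change from B3LYP-D3(BJ)/def2-SVP to PBE0-D3(BJ)/def2-TZVP//B3LYP-D3(BJ)/def2-SVP raises the barrier, counted from the reactant at its lowest located minimum, by 2.1 kcal/mol.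

The continuum models of the two solvents remain. Going from the gas phase to a conductor-like polarizable continuum model of acetonitrile at B3LYP-D3(BJ)/def2-SVP, in electronic energy, moves the barrier, counted from the reactant at its lowest located minimum, by 0.9 kcal/mol, which counts as about the same. Going from the gas phase to the SMD (solvation model based on density) continuum model of acetonitrile at B3LYP-D3(BJ)/def2-SVP, in electronic energy, moves the barrier, counted from the reactant at its lowest located minimum, by 0.8 kcal/mol, which counts as about the same. Going from the gas phase to a conductor-like polarizable continuum model of toluene at B3LYP-D3(BJ)/def2-SVP, in electronic energy, moves the barrier, counted from the reactant at its lowest located minimum, by 0.5 kcal/mol, which counts as about the same. Going from the gas phase to the SMD (solvation model based on density) continuum model of toluene at B3LYP-D3(BJ)/def2-SVP, in electronic energy, moves the barrier, counted from the reactant at its lowest located minimum, by 0.4 kcal/mol, which counts as about the same.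

Beyond the saddle point lie the products. The step has a -52.6 kcal/mol reaction energy in electronic energy between the minima at the two ends of the path at B3LYP-D3(BJ)/def2-SVP in the gas phase. The step shows a -47.9 kcal/mol reaction energy in electronic energy between the minima at the two ends of the path at ωB97M-V/def2-TZVP//B3LYP-D3(BJ)/def2-SVP in the gas phase.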